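`N#Cc1cccc(/[CH:8]=[CH:5]/[CH2:2][O:4][C:6](C(Cl)(Cl)Cl)=[NH:7])c1`

N7-C8 has to form and O4-C2 has to break in the step we have on the board: `N#Cc1cccc(/[CH:8]=[CH:5]/[CH2:2][O:4][C:6](C(Cl)(Cl)Cl)=[NH:7])c1>>N#Cc1cccc([C@H:8]([CH:5]=[CH2:2])[NH:7][C:6](C(Cl)(Cl)Cl)=[O:4])c1`. The step drawn here, read from left to right, is a [3,3]-sigmatropic rearrangement of an allylic imidate to an amide (the Overman type).

Let us read the atoms off the left side, slowly. O4 is joined to C2 and to C6. C2 is joined to C5, C5 carries a double bond to C8, and C8 bears the benzene ring with its cyano group. C6 carries the trichloromethyl group and a double bond to N7. On the right side N7 stands on C8 and on C6, O4 is joined to C6 alone, and the double bond of the chain lies between C2 and C5. So C6-O4 rises to a double bond, N7-C6 drops to a single bond, C2-C5 rises to a double bond, and C5-C8 drops to a single bond. Our eyes stay on N7-C8 and O4-C2 from here on. The atoms N7, C6, O4, C2, C5 and C8 are the ones to watch as a set: at the transition state the calculation has them as a ring of six atoms in a chair.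

Before we walk the path, two conventions go on the board. Energies are given in electronic energy at B3LYP-D3(BJ)/def2-SVP in the gas phase, unless something else is named, and a barrier is counted from the minimum at the reactant end of the path. Likewise, by bond order is meant the Wiberg bond order in the IAO basis, by charge the IAO charge.

Now we look at the distance from N7 to C8 and the one from O4 to C2: 24% into the stretch of the path in which the bonds change, the electronic energy at B3LYP-D3(BJ)/def2-SVP in the gas phase stands at 26.4 kcal/mol above the minimum at the reactant end of the path; N7-C8 is 2.40 Å long (bond order 0.12), O4-C2 is 1.82 Å long (0.57).

Where does the transition state lie? The transition state lies at 43% of the stretch of the path in which the bonds change. For that saddle point the calculation has a barrier of 29.7 kcal/mol in electronic energy above the minimum at the reactant end of the path at B3LYP-D3(BJ)/def2-SVP in the gas phase. Beside it the calculation sets a barrier of 35.5 kcal/mol in electronic energy above the minimum at the reactant end of the path at ωB97M-V/def2-TZVP//B3LYP-D3(BJ)/def2-SVP in the gas phase.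

How far have the bond changes come at that saddle point? Judged by how far the bond changes have come at the transition state, 46% on average (under 40% early, over 60% late), the transition state is central; the per cent of the stretch says where it lies on the way, which is another measure.

Do N7-C8 and O4-C2 change together, or one after the other? Along the path O4-C2 changes before N7-C8.

At what share of the stretch is each of them half changed? O4-C2 is half changed at 34% of the stretch of the path in which the bonds change, and N7-C8 is half changed at 60% of that stretch. The path has a single stage.

We look once more at N7 and C8, and at O4 and C2: 50% into the stretch of the path in which the bonds change, the electronic energy at B3LYP-D3(BJ)/def2-SVP in the gas phase stands at 29.2 kcal/mol above the minimum at the reactant end of the path; N7-C8 is 2.16 Å long (bond order 0.35), O4-C2 is 2.11 Å long (0.25). The point at 50% of that stretch is not the path's end: its energy stands 41.9 kcal/mol above the minimum at the product end of the path. In the calculation the step as drawn comes out with a reaction energy of -12.7 kcal/mol in electronic energy between the minima at the two ends of the path at B3LYP-D3(BJ)/def2-SVP in the gas phase.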